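`CC[CH2:9]\[CH:4]=[CH:6]/[CH:3]=[CH:5]\[CH:2]=[CH:1]\C(F)(F)F`

Look at the two ends of the chain first. C9 carries an ethyl group and the migrating hydrogen H9, and its neighbour C4 is an alkene carbon. At the far end, C1 is an alkene carbon that carries the trifluoromethyl group, and its neighbour is C2. Here is the step as you would draw it: `CC[CH2:9]\[CH:4]=[CH:6]/[CH:3]=[CH:5]\[CH:2]=[CH:1]\C(F)(F)F>>CC/[CH:9]=[CH:4]/[CH:6]=[CH:3]\[CH:5]=[CH:2]/[CH2:1]C(F)(F)F`.

As drawn, from left to right, this step is a [1,7]-sigmatropic hydrogen shift.

So what has to change? H9-C9 breaks and H9-C1 forms. C4-C6 drops to a single bond, C3-C5 drops to a single bond, and C2-C1 drops to a single bond. Meanwhile C9-C4 rises to a double bond, C6-C3 rises to a double bond, and C5-C2 rises to a double bond.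

How high should the barrier be? The forecaster reasoned that the chain would have to coil into a costly helical shape and stretch the migrating bond. It thought the ethyl group would weaken the breaking bond a little. It reasoned that C1 would be a good acceptor for the hydrogen. The barrier was expected to fall somewhat below that of an unsubstituted triene. As for the two ends of the path, the forecaster reasoned that an alkyl group on a conjugated alkene carbon would stabilise it. It thought a trifluoromethyl group on an alkene carbon would destabilise it. The product was expected to lie a little below the reactant.

Now to the calculation, where barriers are counted from the reactant at its lowest located minimum; unless something else is named they are given in electronic energy, in the gas phase, at ωB97M-V/def2-TZVP//B3LYP-D3(BJ)/def2-SVP. The calculation gives a barrier in electronic energy above the reactant at its lowest located minimum at ωB97M-V/def2-TZVP//B3LYP-D3(BJ)/def2-SVP in the gas phase that comes to 26.4 kcal/mol. The blind forecast of 26.0 kcal/mol for the barrier in electronic energy above the reactant at its lowest located minimum at ωB97M-V/def2-TZVP//B3LYP-D3(BJ)/def2-SVP in the gas phase came out 0.4 kcal/mol too low, which counts as a hit.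

What happens as you step away from the bare electronic energy? The first rung is a barrier in electronic energy with zero-point energy above the reactant at its lowest located minimum at ωB97M-V/def2-TZVP//B3LYP-D3(BJ)/def2-SVP in the gas phase that comes to 23.5 kcal/mol. The next rung is a barrier in enthalpy above the reactant at its lowest located minimum at ωB97M-V/def2-TZVP//B3LYP-D3(BJ)/def2-SVP in the gas phase that comes to 22.8 kcal/mol. Then comes a barrier in free energy (harmonic, 1 atm) above the reactant at its lowest located minimum at ωB97M-V/def2-TZVP//B3LYP-D3(BJ)/def2-SVP in the gas phase that comes to 25.8 kcal/mol. Change the standard state and you read a barrier in free energy (harmonic, 1 M) above the reactant at its lowest located minimum at ωB97M-V/def2-TZVP//B3LYP-D3(BJ)/def2-SVP in the gas phase that comes to 25.8 kcal/mol.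

What is the treatment of low modes after Grimme? Each vibration's entropy is placed between that of a harmonic oscillator and that of a free rotor, the softer the vibration the closer to the rotor, while zero-point energy and enthalpy stay harmonic. With that treatment you arrive at a barrier in free energy (low modes after Grimme, 1 atm) above the reactant at its lowest located minimum at ωB97M-V/def2-TZVP//B3LYP-D3(BJ)/def2-SVP in the gas phase that comes to 24.9 kcal/mol. Its partner at the other standard state is a barrier in free energy (low modes after Grimme, 1 M) above the reactant at its lowest located minimum at ωB97M-V/def2-TZVP//B3LYP-D3(BJ)/def2-SVP in the gas phase that comes to 24.9 kcal/mol.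

Now hold the geometries fixed and change only the method. On the geometries optimised at B3LYP-D3(BJ)/def2-SVP, the saddle point's and those of the minima on both sides, the barrier in electronic energy above the reactant at its lowest located minimum in the gas phase comes to 19.7 kcal/mol at B3LYP-D3(BJ)/def2-SVP, 23.0 kcal/mol at B3LYP-D3(BJ)/def2-TZVP, 25.5 kcal/mol at M06-2X/def2-TZVP, 21.3 kcal/mol at ωB97X-D/def2-SVP and 26.4 kcal/mol at ωB97M-V/def2-TZVP. How far does each method move from the level of the geometry? Set against B3LYP-D3(BJ)/def2-SVP, B3LYP-D3(BJ)/def2-TZVP//B3LYP-D3(BJ)/def2-SVP raises the barrier, counted from the reactant at its lowest located minimum, by 3.3 kcal/mol, both in electronic energy in the gas phase. Next, set against B3LYP-D3(BJ)/def2-SVP, M06-2X/def2-TZVP//B3LYP-D3(BJ)/def2-SVP raises the barrier, counted from the reactant at its lowest located minimum, by 5.8 kcal/mol, both in electronic energy in the gas phase. Finally, set against B3LYP-D3(BJ)/def2-SVP, ωB97X-D/def2-SVP//B3LYP-D3(BJ)/def2-SVP raises the barrier, counted from the reactant at its lowest located minimum, by 1.6 kcal/mol, both in electronic energy in the gas phase.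

Where does the step lead? The path ends with a -2.5 kcal/mol reaction energy in electronic energy between the minima at the two ends of the path at B3LYP-D3(BJ)/def2-SVP in the gas phase. The step also shows a -3.2 kcal/mol reaction energy in electronic energy between the minima at the two ends of the path at ωB97M-V/def2-TZVP//B3LYP-D3(BJ)/def2-SVP in the gas phase. You can also read a -2.6 kcal/mol reaction energy in electronic energy between the separate, relaxed molecules of the two sides at ωB97M-V/def2-TZVP//B3LYP-D3(BJ)/def2-SVP in the gas phase. The blind forecast of -4.0 kcal/mol for the reaction energy in electronic energy between the separate, relaxed molecules of the two sides at ωB97M-V/def2-TZVP//B3LYP-D3(BJ)/def2-SVP in the gas phase came out 1.4 kcal/mol too low, which counts as a hit.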